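How does the ketene `C[CH:9]=[C:7]=O` join the aldehyde `[O:6]=[CH:1]CC1CCCC1` to give `C[C@@H]1C(=O)O[C@@H]1CC1CCCC1`, and what happens along the way?

Let's start with what the drawings show. In the ketene, C9 carries a methyl group and a hydrogen. It is doubly bonded to C7, and C7 is doubly bonded to its oxygen. In the aldehyde, C1 carries a hydrogen and a methylene group that leads to a cyclopentane ring, and C1 is doubly bonded to O6. The product has a four-membered ring. Its ring atoms are C9, C7, O6 and C1, with the methyl group still on C9 and the cyclopentylmethyl group still on C1. So C9-C1 forms and C7-O6 forms. C9-C7 drops to a single bond, and C1-O6 drops to a single bond.

From the structures one would expect C7 to be the electrophilic site, since the cumulated carbonyl should make that carbon strongly electron-poor. The forecaster reasoned that C9 would carry the nucleophilic character of the ketene. It expected O6 to attack C7 with its lone pairs, and it expected C1 to become electrophilic as the carbonyl polarised, so that C9 could close onto it. The forecaster concluded that C7-O6 would change before C9-C1. It expected the path to run in two stages, with C9-C1 closing only once C7-O6 had essentially formed. The forecaster judged that the transition state would be central, with the forming ring and the uneven progress of the two bonds placing it there. The forecaster reasoned that charge separation would go unstabilised with no catalyst present, and that this should push the barrier up.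

Now let's follow the reaction from the reactant end to the product end, watching the contacts C9-C1 and C7-O6. Energies are given in electronic energy at B3LYP-D3(BJ)/def2-SVP in the gas phase, unless something else is named, and a barrier is counted from the complex of the two partners. By bond order is meant the Wiberg bond order in the IAO basis.

Start by looking at the two contacts on the climb: 26% into the stretch of the path in which the bonds change, the electronic energy at B3LYP-D3(BJ)/def2-SVP in the gas phase stands at 25.3 kcal/mol above the complex of the two partners; C9-C1 is 2.40 Å long (bond order 0.20), C7-O6 is 1.87 Å long (0.33).

Where does the transition state lie? The transition state lies at 32% of the stretch of the path in which the bonds change. The blind forecast that the transition state would be central does not hold: judged by how far the bond changes have come, the transition state is early.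

How high is the top of the climb? The calculation finds a barrier in electronic energy above the complex of the two partners at B3LYP-D3(BJ)/def2-SVP in the gas phase that comes to 26.2 kcal/mol. Beside it stands a barrier in electronic energy above the complex of the two partners at ωB97M-V/def2-TZVP//B3LYP-D3(BJ)/def2-SVP in the gas phase that comes to 28.1 kcal/mol. Regarding the height, the blind forecast of 31.0 kcal/mol for the barrier in electronic energy above the complex of the two partners at B3LYP-D3(BJ)/def2-SVP in the gas phase came out 4.8 kcal/mol too high.

Do the two new bonds change together or one after the other? C7-O6 is half changed at 35% of the stretch of the path in which the bonds change, and C9-C1 is half changed at 43% of that stretch. The blind forecast that C7-O6 would change before C9-C1 along the path has the numbers leaning in its favour: they put C7-O6 ahead, though not by enough on every measure for a firm call.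

Next comes the descent, with the same two contacts to inspect: 77% into the stretch of the path in which the bonds change, the electronic energy at B3LYP-D3(BJ)/def2-SVP in the gas phase stands at 1.7 kcal/mol above the complex of the two partners; C9-C1 is 1.74 Å long (bond order 0.86), C7-O6 is 1.40 Å long (0.95).

As for the shape of the whole route, the blind forecast that the path would run in two stages does not hold: the path runs in one stage.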